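`C([C@@H](n1c2c(cc[cH:6][c:1]2[n:4]([c:2]1=O)-[c:7]1[c:8](F)ccc[cH:5]1)F)c1ccccc1)CNC`
`o1c2c(Cl)c(OCC(O)=O)c[cH:16][c:10]2[c:9](-[c:15]2[n+:11](ccc[cH:14]2)[O-])[n:13]1`

What moves here is a single bond joining ring to ring: N4-C7 in `C([C@@H](n1c2c(cc[cH:6][c:1]2[n:4]([c:2]1=O)-[c:7]1[c:8](F)ccc[cH:5]1)F)c1ccccc1)CNC`, case A, and C9-C15 in `o1c2c(Cl)c(OCC(O)=O)c[cH:16][c:10]2[c:9](-[c:15]2[n+:11](ccc[cH:14]2)[O-])[n:13]1`, case B. Each shows a biaryl-type turn through the plane. Alike at the axis: each end sits in an aromatic ring, and each turn carries the edges of the ring on the axis past the edges of its partner. The origin of coordinates and energies is the neural network potential OrbMol v2. Now the drawings, atom by atom. In case A, N4 belongs to a fused ring system that also holds a carbonyl group, and C7 belongs to a benzene ring. Of the four atoms beside the axis of case A, C8 bears a fluorine, C5 bears a hydrogen, C1 belongs to a fused ring and C2 bears a carbonyl oxygen. In case B, C9 belongs to a fused isoxazole ring, and C15 belongs to a pyridine ring with an oxide on its nitrogen. Next to the axis of case B, C10 belongs to a fused ring, N13 is bare, N11 bears an oxide oxygen and C14 bears a hydrogen. Where they part at the axis: case A runs from nitrogen to carbon, case B from carbon to carbon, and only case B has ring nitrogens beside the axis. The molecules differ in more than the groups next to the axis. Case A carries an amine side chain on a phenyl-bearing carbon and a further fluorine on its fused benzene ring, while case B carries an oxyacetic acid group and a chlorine on its fused benzene ring.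

Case A first. In the flat form of case A C1 lines up with C5, and C2 with C8. The twist about N4-C7 of case A reads 5° at the top, against about 60° at the outset and about 60° at the finish. H6 sits on the benzene carbon bonded to C1, and H5 sits on C5. On the edge where C1 of case A faces C5, the closest contact at the top is H6···H5 at 1.75 Å. Gas-phase electronic energy is meant, counted from the starting form. The path over the top gives a barrier of 18.6 kcal/mol for case A. Each barrier comes from one starting conformer only. End minus start of case A is 0.5 kcal/mol, too little to call one the lower. The potential approximates ωB97M-V with def2-TZVPD.

Now the same reading for case B. At the top C10 of case B faces C14 and N13 faces N11. The twist about C9-C15 of case B goes from about 35° at the outset to 0° at the top and to about 35° at the finish. H16 sits on the benzene carbon bonded to C10, and H14 sits on C14. Where C10 of case B passes C14, the nearest approach is H16···H14 at 1.84 Å. The energy profile here holds a climb of 9.4 kcal/mol to the saddle point for case B. End minus start of case B is 0.1 kcal/mol, too little to call one the lower. Each molecule has a single located transition state here, and others may exist. Now the tops side by side, case B taken as the reference. From case B to case A the barrier goes up by 9.2 kcal/mol.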